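How far along its path does the saddle point of this step lie, and does the step go with the others of its class?

Begin at the reactant end of the path, before any bond has started to change. The step as drawn is `Cc1cc[c:2]([O:9]/[CH:5]=[N:1]/C)nc1>>Cc1cc[c:2]([N:1](C)[CH:5]=[O:9])nc1`. The step drawn here, read from left to right, is a Chapman rearrangement.

Take the left-hand structure atom by atom. It is built on a pyridine ring: six ring atoms, one of them nitrogen. C2 is the ring carbon right next to that ring nitrogen, and the ring carbon opposite C2 carries a methyl group. The three remaining ring carbons each carry a hydrogen. On C2 sits O9, and O9 is bonded on to C5. C5 carries one hydrogen and a double bond to N1, and N1 carries a methyl group. The reactant is an imidate: the chain C2, O9, C5, N1 runs out from the ring and ends in that methyl group.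

Now the right-hand structure. The same ring with its methyl group is there, and C2 is the same ring carbon beside the ring nitrogen. What C2 holds now is N1, and N1 bears three groups: the ring, its methyl group and C5. C5 has its hydrogen and a double bond to O9, which has no other partner. The product is a formamide, with the pyridine ring and a methyl group on its nitrogen.

Set the two side by side and the changes can be read straight off. C2-N1 is a new bond, between the ring carbon and the nitrogen of the chain. C2-O9 breaks, so the ring carbon parts from the oxygen. O9-C5 rises to a double bond, and C5-N1 drops to a single bond. One bond forms, one breaks, and the other two change order. C5 stays bonded to both O9 and N1 at both ends of the step.

As for what the reacting atoms bear: C2 has the ring nitrogen as one neighbour and a ring carbon with its hydrogen as the other. C5 bears a hydrogen. N1 bears a methyl group on both sides of the step. The ring methyl group stands on no reacting atom and on no neighbour of one.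

A bond's progress is the share made of its change in Wiberg bond order from end to end of the path; the energies, electronic, in the gas phase, at B3LYP-D3(BJ)/def2-SVP, count from the minimum at the reactant end of the path. This step's barrier is 39.6 kcal/mol and its reaction energy -24.9 kcal/mol. At the saddle point C2-N1 measures 1.87 Å (bond order 0.47) and C2-O9 measures 1.75 Å (bond order 0.51). At the saddle point the two forming and breaking bonds have come 45% of their way on the mean; its class, 111 steps computed alike, has a median of 46%, with eight of ten from 45% to 47%: this step lies at the lower edge of that span, within a point of its end. Up to a reaction energy of -18.7 kcal/mol, their median, these steps make up the more downhill half, with saddle points at a median of 46%; the other half at 46%: within a point of each other: in this class the two halves do not part; this step is of the more downhill half. Its class beside two others computed alike, in the order of their median reaction energies; each gives that median and the median of how far the bonds have come at the saddle points: 74 steps of the kind a 1,2-shift of hydrogen in a singlet carbene: -53.6 kcal/mol, 48%; this step's own class, 111 steps: -18.7 kcal/mol, 46%; 108 steps of the kind a retro-Diels-Alder loss of an alkene from a bicyclooctadiene to an arene: -5.2 kcal/mol, 51%. In this step's class the bonds have come within one point of the class's median in eight of ten or more of the steps: so much to allow for on a next step of the class.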